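`CC[N+:6](=[CH2:1])[O-:7].C/[CH:8]=[N:4]/C`

Two bonds have to be made, C1-C8 and O7-N4, and the drawing holds them both: `CC[N+:6](=[CH2:1])[O-:7].C/[CH:8]=[N:4]/C>>CC[N:6]1[CH2:1][C@@H:8](C)[N:4](C)[O:7]1`. As drawn, from left to right, this step is a 1,3-dipolar cycloaddition of a nitrone to an imine. This way round is one of two ways in which these two partners could add; calculation alone does not settle which way such partners take in an experiment. The nitrone `[CH2:1]=[N+:6]([O-:7])CC` has an ethyl group on N6, which carries a formal plus charge; N6 is also bonded to the methylene carbon C1 and to O7, which carries a formal minus charge. The imine `C/[CH:8]=[N:4]/C` has a methyl group and one hydrogen on C8, and a methyl group on N4. C1-N6 drops to a single bond. C8-N4 drops to a single bond. The product `CC[N:6]1[CH2:1][C@@H:8](C)[N:4](C)[O:7]1` is an uncharged five-membered ring of N6, C1, C8, N4 and O7, and C8 is now a stereocentre. Every barrier here is an electronic energy at B3LYP-D3(BJ)/def2-SVP; a barrier is counted from the separated molecules; every structure stays as optimised in the gas phase; a solvent model changes the energy alone. The transition state computed for this step is the exo one. This step's barrier stands at 22.0 kcal/mol in the gas phase and at 22.8 kcal/mol in a conductor-like polarizable continuum model of acetonitrile: a change of +0.8 kcal/mol. Among the steps counted for the class, 63 in all, the shift of the barrier has +3.7 kcal/mol as its median and +2.4 kcal/mol to +4.8 kcal/mol as the span of eight in ten; this step, itself not counted, lies below that span; this step carries the note above, and most steps with such a note were left out of such counts. For a further step that belongs to this class, the estimate of the barrier in the conductor-like model of acetonitrile is the value in the gas phase plus 3.7 kcal/mol, in most cases within 1.3 kcal/mol, the farthest that the span runs from its median; the margin speaks of the shift alone and leaves open whether the continuum model is right. On the present step 22.0 kcal/mol plus 3.7 kcal/mol comes out at 25.7 kcal/mol; in the conductor-like model of acetonitrile the calculation finds 22.8 kcal/mol; the two lie 2.9 kcal/mol apart, outside the margin; without the 3.7 kcal/mol of the rule the gap is 0.8 kcal/mol, the smaller of the two: here the 3.7 kcal/mol takes the estimate further off.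

How often such an estimate holds was counted on some computed cases of the class; for further cases it may hold less often.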